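`FC(F)[CH2:7][OH:1].FC(F)(F)c1cccc(C[CH:4]=[O:5])c1`

Look at the groups first, as you would at the board. C7 bears O1, H7 and a difluoromethyl group. C4 is the carbonyl carbon, double-bonded to O5, and it bears a methylene group that leads to a ring carrying a trifluoromethyl group. Here is the reaction as drawn: `FC(F)[CH2:7][OH:1].FC(F)(F)c1cccc(C[CH:4]=[O:5])c1>>FC(F)[CH:7]=[O:1].FC(F)(F)c1cccc(C[CH2:4][OH:5])c1`. As drawn, from left to right, this step is an uncatalysed transfer of two hydrogens from an alcohol to a carbonyl group.

You can read the changes off the drawing. H7 leaves C7 for C4, and H1 leaves O1 for O5. So H7-C4 and H1-O5 form, while H7-C7 and O1-H1 break. C7-O1 rises to a double bond and C4-O5 drops to a single bond.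

What should these groups do to the step? The forecaster reasoned that the fluorines next to C7 should hold H7 more tightly, and that no metal or acid would be present to polarise the carbonyl at C4. Both should make the climb harder. The forecaster expected an uphill step because an ordinary aldehyde becomes a fluorinated one, and it concluded that the transition state should be late. The forecaster reasoned that H1 should move cheaply from O1 to O5, while the transfer of H7 between the carbons would be the hard part. It expected O1-H1 to change before H7-C4, and it pictured a path of two stages.

Now walk the path. Unless the sentence names something else, read every energy as electronic energy at B3LYP-D3(BJ)/def2-SVP in the gas phase and every barrier as measured from the complex of the two partners. Bond orders are Wiberg bond orders in the IAO basis and charges are IAO charges. Keep your eye on H7-C4 and H1-O5: once 24% of the stretch of the path in which the bonds change lies behind, the electronic energy at B3LYP-D3(BJ)/def2-SVP in the gas phase has come to 18.5 kcal/mol above the complex of the two partners; H7-C4 measures 1.70 Å (bond order 0.10), H1-O5 measures 1.46 Å (0.17), H7-C7 measures 1.12 Å (0.82), O1-H1 measures 0.99 Å (0.70).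

Where does the transition state lie? 45% of the stretch of the path in which the bonds change lies before the transition state. The blind forecast that the transition state would be late does not hold: the four forming and breaking bonds have made 53% of their change in bond order at the transition state, on average: by that measure (under 40% early, over 60% late) it is central; where it lies on the way, in per cent of the stretch, is another measure.

How high is that point? The calculation gives a 39.2 kcal/mol barrier at ωB97M-V/def2-TZVP//B3LYP-D3(BJ)/def2-SVP in the gas phase, in electronic energy, above the complex of the two partners. Beside it stands a 33.2 kcal/mol barrier at B3LYP-D3(BJ)/def2-SVP in the gas phase, in electronic energy, above the complex of the two partners. The blind forecast of 36.0 kcal/mol for the barrier in electronic energy above the complex of the two partners at B3LYP-D3(BJ)/def2-SVP in the gas phase lies 2.8 kcal/mol over the calculated value.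

Do the bonds change together or one after the other? Along the path H1-O5 and H7-C4 change together, and along the path O1-H1 and H7-C7 change together. The blind forecast that O1-H1 would change before H7-C4 along the path stays open: the calculation does not settle it.

And the shape of the path? The forecast that the path would run in two stages does not hold: the path runs in one stage.

Now turn to H7-C7 and O1-H1: once 100% of the stretch of the path in which the bonds change lies behind, the electronic energy at B3LYP-D3(BJ)/def2-SVP in the gas phase has come to 17.5 kcal/mol above the complex of the two partners; H7-C4 measures 1.11 Å (bond order 0.89), H1-O5 measures 0.97 Å (0.79), H7-C7 measures 1.99 Å (0.05), O1-H1 measures 1.74 Å (0.08).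

At 100% of that stretch the path is not yet at its end: the energy there lies 5.7 kcal/mol above the minimum at the product end of the path. For the step as a whole you get a reaction energy of 11.8 kcal/mol at B3LYP-D3(BJ)/def2-SVP in the gas phase, in electronic energy, between the minima at the two ends of the path.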